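`Br[C:5]([CH:7]=[CH2:2])=[CH2:4].O=C1CC[CH:6]=[C:1]1Br>>O=C1CC[C@@H:6]2[CH2:4][C:5](Br)=[CH:7][CH2:2][C@:1]12Br`

`Br[C:5]([CH:7]=[CH2:2])=[CH2:4].C[C:1]1=[CH:6]CCC1=O>>C[C@@:1]12C(=O)CC[C@@H:6]1[CH2:4][C:5](Br)=[CH:7][CH2:2]2`

Each of the two reactions drawn here, read from left to right, is a Diels-Alder reaction.

The single change between the two structures is the group on C1 of the cyclopentenone: a bromine atom in the bromo member, a methyl group in the methyl member. C1 is a reacting atom, one end of the ring double bond C1-C6, and it stands next to the ketone carbon of the ring. The diene is the same in both reactions: a bromobutadiene, a four-carbon chain C2, C7, C5, C4 with double bonds C2-C7 and C5-C4 and a bromine atom on the inner carbon C5. The cyclopentenone is the dienophile, a five-membered ring that holds the ketone carbon, two methylene carbons and the alkene carbons C6 and C1; C6 carries one hydrogen. In both reactions two bonds form, C2-C1 and C4-C6, and no bond breaks. C1-C6, C2-C7 and C5-C4 each drop to a single bond, and C7-C5 rises to a double bond. Each product is a bicyclic ketone: a new six-membered ring of C1, C2, C7, C5, C4 and C6 is fused to the five-membered ring along C1-C6. The bromine atom on C5 now stands on the ring double bond C7-C5, and C1 keeps its bromine atom or methyl group at the ring fusion.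

The zero of both barriers is the separated molecules; the geometries come from B3LYP-D3(BJ)/def2-SVP for both kinds of energy, the harmonic frequencies from the same level; two barriers that lie 1.0 kcal/mol or less apart count as too close to call; the barriers are given at B3LYP-D3(BJ)/def2-SVP, in the gas phase, all of them; a free energy here means 298.15 K and an ideal gas at 1 atm for every molecule; at the saddle point the two molecules move as one: of two molecules' translation and rotation only one molecule's is left, and the free energy counts that loss where the electronic energy does not. The members are compared by their exo transition states, and the endo ones are left out.

The barriers in electronic energy are 14.3 kcal/mol for the bromo member and 15.1 kcal/mol for the methyl member; with 0.8 kcal/mol between the two, the barriers are too close to call.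

The bromo member's barrier stands at 29.6 kcal/mol and the methyl member's at 30.9 kcal/mol in free energy: the bromo member has the lower barrier, by 1.3 kcal/mol.

With the change of the kind of energy the bromo member's barrier moves by +15.3 kcal/mol and the methyl member's by +15.8 kcal/mol; taken as the methyl member's barrier less the bromo member's, the gap is +0.8 kcal/mol in electronic energy and +1.3 kcal/mol in free energy, a move of 0.5 kcal/mol.

Among 3,505 counted pairs that 3,749 reactions of the class form, the same change of the kind of energy moves a barrier by 15.0 kcal/mol in the median and a pair's gap by 0.3 kcal/mol, sizes without sign; eight of ten gaps move by 0.7 kcal/mol or less; where the gap is called in electronic energy, in 2,051 pairs, the order holds in free energy in 1,832, turns in 1 and is too close to call in 218; the count takes in this pair too.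

For a further pair of this class, take the gap in electronic energy as the estimate of the gap in free energy, usually to within 0.7 kcal/mol; a single barrier is another matter: its median move, 15.0 kcal/mol, is at least twice the gap's, 0.3 kcal/mol; how true the harmonic treatment is lies outside these numbers.

Worked on this pair: a move of 0.5 kcal/mol, within the allowance of 0.7 kcal/mol; the order of the two is too close to call in electronic energy and called in free energy, with the bromo member the lower.

How often such an estimate holds was counted on some computed cases of the class; for further cases it may hold less often.

B3LYP-D3(BJ)/def2-SVP puts the electronic barriers too low: on the same geometries ωB97M-V/def2-TZVP gives 21.3 kcal/mol for the bromo member and 21.8 kcal/mol for the methyl member.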